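Which number do I quote as the barrier of this step?

Begin with what has to change. In `c1coc([C:9]2(c3ncco3)[N:2]=[N:4][CH2:8][S:5]2)n1>>c1coc([C-:9](c2ncco2)[S+:5]=[CH2:8])n1.[N:2]#[N:4]`, the bonds that break are C8-N4 and N2-C9. Both belong to the five-membered ring of the reactant, which holds C9, N2, N4, C8 and S5. C9 also carries two oxazole rings, and these are drawn alike on both sides. N2 and N4 leave as dinitrogen, so N4-N2, drawn double in the ring, ends up triple. C8-S5 rises to a double bond. In the drawn product S5 has a formal positive charge and C9 a formal negative charge.

As drawn, from left to right, this step is a loss of dinitrogen from a 2,5-dihydro-1,3,4-thiadiazole to a reactive thiocarbonyl ylide, which goes on to a thiirane in the Barton-Kellogg olefination.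

Between those two ends lies a saddle point. How high is it? And does its height stay at one number when the geometries are held and the method for the energy is changed?

We need a convention before any energy can mean something. What follows is electronic energy at ωB97M-V/def2-TZVP on geometries from B3LYP-D3(BJ)/def2-SVP in the gas phase wherever nothing else is named, with each barrier counted from the reactant at its lowest located minimum. Quoted in that way, the step has a barrier of 21.8 kcal/mol in electronic energy above the reactant at its lowest located minimum at ωB97M-V/def2-TZVP//B3LYP-D3(BJ)/def2-SVP in the gas phase.

Now hold the structures and change only the method that assigns them an energy. With the saddle point and the minima on both sides kept as optimised at B3LYP-D3(BJ)/def2-SVP, the barrier in electronic energy above the reactant at its lowest located minimum in the gas phase comes to 13.4 kcal/mol at B3LYP-D3(BJ)/def2-SVP, 14.3 kcal/mol at B3LYP/6-31G(d), 16.4 kcal/mol at PBE0-D3(BJ)/def2-TZVP and 21.8 kcal/mol at ωB97M-V/def2-TZVP. Every one of those figures belongs to one and the same saddle point, and each is correct as long as its level stands beside it.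

You can also set each figure against the level that produced the geometries. Going from B3LYP-D3(BJ)/def2-SVP to B3LYP/6-31G(d)//B3LYP-D3(BJ)/def2-SVP, in electronic energy in the gas phase, moves the barrier, counted from the reactant at its lowest located minimum, by 0.9 kcal/mol, which counts as about the same. In the second comparison, going from B3LYP-D3(BJ)/def2-SVP to PBE0-D3(BJ)/def2-TZVP//B3LYP-D3(BJ)/def2-SVP, in electronic energy in the gas phase, raises the barrier, counted from the reactant at its lowest located minimum, by 3.0 kcal/mol.

Where does the step lead once the saddle point is passed? The drawn products are `C=[S+][C-](c1ncco1)c1ncco1` and `N#N`. The step has a reaction energy in electronic energy between the minima at the two ends of the path at ωB97M-V/def2-TZVP//B3LYP-D3(BJ)/def2-SVP in the gas phase that comes to -11.2 kcal/mol. The same step has a reaction energy in electronic energy between the minima at the two ends of the path at B3LYP-D3(BJ)/def2-SVP in the gas phase that comes to -12.0 kcal/mol.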